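Which bonds change across the step `O=[C:3]=[C:4](F)F.CC(C)(C)[C:5]#[CH:7]>>CC(C)(C)[C:5]1=[CH:7][C:3](=O)[C:4]1(F)F`, and what stands on each side of it? As drawn, from left to right, this step is a [2+2] cycloaddition of a ketene with an alkyne to a cyclobutenone. The bonds to be made are C4-C5 and C3-C7, and each joins a carbon of one reactant to a carbon of the other. C3-C4, a double bond in the reactant, drops to a single bond. C7-C5 is a triple bond in the reactant and a double bond in the product. Every atom of the two reactants ends up in the product. On the left stand two molecules. The ketene `O=[C:3]=[C:4](F)F` is difluoroketene: C3 is its central carbon, with a double bond to oxygen, and C4 is its terminal carbon, carrying two fluorine atoms. The alkyne `[CH:7]#[C:5]C(C)(C)C` is tert-butylacetylene: C5 is its internal carbon and carries the tert-butyl group, and C7 is its terminal carbon and carries one hydrogen. On the right stands one molecule, the cyclobutenone `CC(C)(C)[C:5]1=[CH:7][C:3](=O)[C:4]1(F)F`. Its ring has four atoms, all carbon. C3 is the carbonyl carbon of that ring, with C4 and C7 as its neighbours, and C5 stands between C4 and C7. All energies are electronic energies in the gas phase; a reaction energy is the difference between the separate, relaxed molecules of the two sides; both levels are run on one set of geometries, from B3LYP-D3(BJ)/def2-SVP. At M06-2X/def2-TZVP this step's reaction energy is -71.4 kcal/mol; at ωB97M-V/def2-TZVP it is -74.8 kcal/mol: the reaction energy shifts by -3.4 kcal/mol. In this class, with 76 steps counted, the shift has its median at -3.7 kcal/mol; -4.7 kcal/mol to -2.7 kcal/mol holds eight of ten; this step is among those counted and lies inside that span. As to a further step of the class, the estimate of the reaction energy at ωB97M-V/def2-TZVP is the value at M06-2X/def2-TZVP less 3.7 kcal/mol, with a margin of 1.0 kcal/mol, as far as that span reaches from the median; the margin is on the shift between the two levels alone, not on how accurate either level is. Worked on this step, -71.4 kcal/mol less 3.7 kcal/mol makes -75.1 kcal/mol, where ωB97M-V/def2-TZVP gives -74.8 kcal/mol, 0.3 kcal/mol away, inside the margin.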